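Exam question: for `N#C/[CH:6]=[CH:7]/[CH:9]=[CH2:3].CC(=O)[C:5]#[CH:2]>>CC(=O)[C:5]1=[CH:2][CH2:3][CH:9]=[CH:7][C@@H:6]1C#N`, how high is the barrier at each of three levels of theory, and how far apart do those barriers lie from level to level?

The ring in which the bonds change runs C3, C2, C5, C6, C7, C9 and back to C3: at the saddle point the reacting atoms form a ring of six. C3 is the methylene end of the chain, C6 carries the cyano group, C5 carries the acetyl group and C2 carries the alkyne hydrogen. C3-C2 and C6-C5 are the two new bonds. Inside the ring, C3-C9 drops to a single bond, C7-C6 drops to a single bond and C9-C7 rises to a double bond. The triple bond C2-C5 drops to a double bond, and the acetyl group and the cyano group stay on their carbons, C5 and C6, in the product. As drawn, from left to right, this step is a Diels-Alder reaction with an alkyne as the dienophile. Turning an acyl group about its bond to the alkyne carbon can give more than one saddle point, and only one of them is given here, so its barrier is not shown to be the lowest; in a check of twelve reactions of ester and ketone alkynes (b3lyp-d3bj with def2-svp, three starts each, one group turned) two or three were found, the next about as high as the lowest on ten.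

The saddle point and the minima on both sides were optimised at B3LYP-D3(BJ)/def2-SVP; every other level here is a single point on those structures. Two things stay open for each level: how high does the saddle point stand above the two molecules, and how much energy separates the two sides?

Unless something else is named, an energy here is an electronic energy at B3LYP-D3(BJ)/def2-SVP in the gas phase and a barrier is counted from the separated molecules. Start with the level of the geometry itself. The calculation finds a barrier that comes to 11.8 kcal/mol above the separated molecules, in electronic energy at B3LYP-D3(BJ)/def2-SVP in the gas phase. Across the whole step comes a reaction energy of -64.7 kcal/mol between the separate, relaxed molecules of the two sides, in electronic energy at B3LYP-D3(BJ)/def2-SVP in the gas phase.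

The next level in line is B3LYP/6-31G(d). What does the saddle point come to there? The answer is a barrier that comes to 19.6 kcal/mol above the separated molecules, in electronic energy at B3LYP/6-31G(d)//B3LYP-D3(BJ)/def2-SVP in the gas phase. For the whole step there is a reaction energy of -56.2 kcal/mol between the separate, relaxed molecules of the two sides, in electronic energy at B3LYP/6-31G(d)//B3LYP-D3(BJ)/def2-SVP in the gas phase. Set against B3LYP-D3(BJ)/def2-SVP, B3LYP/6-31G(d)//B3LYP-D3(BJ)/def2-SVP raises the barrier, counted from the separated molecules, by 7.8 kcal/mol; both barriers are in electronic energy in the gas phase.

The third level is M06-2X/6-311+G(d,p), with another functional and another basis set. What does the saddle point come to now? Here the answer is a barrier that comes to 16.9 kcal/mol above the separated molecules, in electronic energy at M06-2X/6-311+G(d,p)//B3LYP-D3(BJ)/def2-SVP in the gas phase. For the whole step there is a reaction energy of -62.8 kcal/mol between the separate, relaxed molecules of the two sides, in electronic energy at M06-2X/6-311+G(d,p)//B3LYP-D3(BJ)/def2-SVP in the gas phase. Set against B3LYP-D3(BJ)/def2-SVP, M06-2X/6-311+G(d,p)//B3LYP-D3(BJ)/def2-SVP raises the barrier, counted from the separated molecules, by 5.1 kcal/mol; both barriers are in electronic energy in the gas phase.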